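Student: How close can somebody come to the transition state of this ring contraction with nothing but the drawn structures?

Let us begin with what the forecaster could see. It had the two structures, `[H]/N=[C:3]1/C[CH:4]=[C:9](C)[O:7]1` and `[H]/N=[C:3]1/C[C@H:4]1[C:9](C)=[O:7]`, the list of bonds that change, and the method and medium. It saw no energy, no distance and no bond order from the calculation.

The structures themselves say the following. The reactant is a ring of five atoms. In it C3 carries the exocyclic imino nitrogen and is bonded to the ring oxygen O7. On the other side of O7 sits C9, which bears a methyl group and is doubly bonded to C4. In the product C3 and C4 belong to a ring of three carbon atoms, and C9 hangs outside it as the carbon of an acetyl group. So C3-O7 breaks and C3-C4 forms. C9-C4 drops to a single bond, and C9-O7 rises to a double bond. The four reacting atoms C3, C4, C9 and O7 make up a ring of four at the transition state.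

Now the forecast. The forecaster reasoned that giving up the five-membered ring for a three-membered one with an exocyclic double bond would cost energy. It thought that the new carbonyl group would repay only part of that cost. The forecaster pictured a twisted transition state with separated charge, in which O7 would take on negative charge. From an energy-consuming step of this kind it expected a high barrier. The forecaster concluded that the transition state should look like the product, that is, come late. A late transition state should have the forming bond already rather short, the forecaster argued. It expected the breaking bond to be stretched beyond a normal single bond, and it guessed that this bond would be somewhat the longer of the two.

Next comes the calculation, geometry ahead of energy. The ring starts with a C3-O7 distance of 1.39 Å at the reactant end of the path, and the new ring ends with a C3-C4 distance of 1.50 Å at the product end of the path. Between them the saddle point shows lengths of 2.13 Å for C3-C4 and 2.40 Å for C3-O7 at the transition state. A word on the bookkeeping of bonds and charges: the bond orders are of Wiberg's kind, in the IAO basis and the charges are IAO charges. By that measure C3-O7 has covered 89% of the way to its product bond order at the transition state, whereas C3-C4 has covered 30% of the way to its product bond order. The calculation also finds that on average the two forming and breaking bonds stand at 59% of their change in bond order. On the oxygen the calculation gives a charge of -0.33 e on O7 at the reactant end of the path and then a charge of -0.56 e on O7 at the transition state. As for the course of the path, along the path the bonds change in one stage.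

Now the energies need a convention: unless something else is named, an energy here is an electronic energy at B3LYP-D3(BJ)/def2-SVP in the gas phase, and a barrier is counted from the minimum at the reactant end of the path. The calculation gives a barrier of 55.4 kcal/mol in electronic energy above the minimum at the reactant end of the path at B3LYP-D3(BJ)/def2-SVP in the gas phase. For the whole step it gives a reaction energy of 28.6 kcal/mol in electronic energy between the minima at the two ends of the path at B3LYP-D3(BJ)/def2-SVP in the gas phase.

That leaves the verdicts, item by item. On the height of the climb, the blind forecast of 47.0 kcal/mol for the barrier in electronic energy above the minimum at the reactant end of the path at B3LYP-D3(BJ)/def2-SVP in the gas phase came out 8.4 kcal/mol too low. On the place of the saddle point along the path, the blind forecast that the transition state would be late does not hold: the transition state is central. For the new carbon-carbon bond, the blind forecast of 2.05 Å for C3-C4 at the transition state came out 0.08 Å too short, which counts as a hit. For the carbon-oxygen bond, the forecast of 2.15 Å for C3-O7 came out 0.25 Å too short.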